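In `COC(=O)[N:9]=[N+:5]=[N-:1].C[C:2](C=O)=[CH2:6]>>COC(=O)[N:9]1[N:5]=[N:1][C@:2](C)(C=O)[CH2:6]1`, the nitrogen N9 of the azide carries the methoxycarbonyl group, with the carbonyl carbon joined directly to it; N5 in the middle bears the formal positive charge and the terminal N1 the formal negative charge. In the alkene, C2 carries a methyl group and an aldehyde group, and C6 is a methylene end with two hydrogens and no other substituent. As drawn, from left to right, this step is a 1,3-dipolar cycloaddition of an azide to an alkene. The drawing pairs the substituted nitrogen N9 with the methylene carbon C6, and the terminal nitrogen N1 with the doubly substituted carbon C2: N9-C6 and N1-C2 form. C6-C2 drops to a single bond, and N9-N5 drops to a single bond as well. The formal charges on N5 and N1 are absent from the product as drawn, where these two atoms are joined by a double bond. In the product C2 has four different neighbours: N1, C6, the methyl carbon and the aldehyde carbon. The product holds a five-membered ring of three nitrogens and two carbons, with the ester group on a ring nitrogen and the methyl and aldehyde groups on one ring carbon.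

The path can now be followed from the reactant end. Energies are given in electronic energy at B3LYP-D3(BJ)/def2-SVP in the gas phase and a barrier is counted from the complex of the two partners, unless something else is named. Bond orders are Wiberg bond orders in the IAO basis and charges are IAO charges. The path has a single stage. The pairs to watch are N9 with C6 and N1 with C2: the point at 26% of the stretch of the path in which the bonds change has an electronic energy at B3LYP-D3(BJ)/def2-SVP in the gas phase of 18.4 kcal/mol above the complex of the two partners, with 2.24 Å for N9-C6 (bond order 0.18), 2.51 Å for N1-C2 (0.12).

Where does the transition state lie? The transition state is reached at 43% of the stretch of the path in which the bonds change. How high is the barrier at that point? The calculation gives a 20.7 kcal/mol barrier in electronic energy above the complex of the two partners at B3LYP-D3(BJ)/def2-SVP in the gas phase and a 25.4 kcal/mol barrier in electronic energy above the complex of the two partners at ωB97M-V/def2-TZVP//B3LYP-D3(BJ)/def2-SVP in the gas phase. How far have the two forming bonds come there? At the transition state the two forming bonds stand, on average, at 33% of their change in bond order; under 40% counts as early and over 60% as late, so it is early; the per cent of the stretch measures something else, the place on the way. In the transition state the reacting atoms form a ring of five atoms, and the carbonyl group on C2 stands s-cis, its oxygen on the same side of its bond to C2 as the double bond C6-C2.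

Beyond the transition state, the carbons C6 and C2 are the atoms to look at, each with its nitrogen partner: the point at 77% of the stretch of the path in which the bonds change has an electronic energy at B3LYP-D3(BJ)/def2-SVP in the gas phase of 5.9 kcal/mol above the complex of the two partners, with 1.67 Å for N9-C6 (bond order 0.80), 1.93 Å for N1-C2 (0.65). The point at 77% of that stretch is not the path's end: its energy stands 23.0 kcal/mol above the minimum at the product end of the path. The calculation gives a -17.1 kcal/mol reaction energy in electronic energy between the minima at the two ends of the path at B3LYP-D3(BJ)/def2-SVP in the gas phase.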